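What the forecaster could see: the drawn structures, the list of bonds that change, the level and the medium. It had no number from the calculation, so everything it wrote came from reading the drawing. The reaction as drawn is `N[C:1](=O)[OH:9].O[C:6]#[CH:5]>>N[C:1](=O)[CH:5]=[C:6](O)[OH:9]`. Partner A is `N[C:1](=O)[OH:9]`, which bears C1 and O9, and partner B is `[CH:5]#[C:6]O`, which bears C5 and C6.

Start with that drawing. In partner A, C1 carries the amino group, the carbonyl oxygen and the hydroxyl oxygen O9. In partner B, C5 is the terminal alkyne carbon with its hydrogen, and C6 is the alkyne carbon that bears a hydroxyl group. Two bonds form, C1-C5 and O9-C6, and one breaks, C1-O9. In the product, C1 still has its amino group and its carbonyl oxygen, and it is now joined to C5. C6 carries two hydroxyl groups, one of them holding O9. The triple bond of partner B is drawn as a double bond in the product.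

Now the forecast. The forecaster reasoned that the hydroxyl group on C6 would polarize the alkyne. It expected C5 to be the electron-rich end and C1 to be the electrophilic partner. It pictured C5 bonding to C1 with cationic character building at C6, and that character should pull O9 across to C6. The forecaster thought that the amino group on C1 would make the attack costly. It also expected poor orbital overlap for the migrating oxygen in a four-center geometry. The forecaster judged that the product would not be strongly stabilized. From these points it inferred a value for the barrier. The forecaster expected C1-C5 to be the shorter of the two forming bonds at the transition state, and it expected O9-C6 to be somewhat looser. It concluded that the transition state would be central.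

Then the calculation, height of the climb to begin with. What follows is electronic energy at ωB97M-V/def2-TZVP on geometries from B3LYP-D3(BJ)/def2-SVP in the gas phase wherever nothing else is named, with each barrier counted from the separated molecules. The barrier in electronic energy above the separated molecules in the gas phase, always with the saddle point and the minima on both sides as optimised at B3LYP-D3(BJ)/def2-SVP, comes to 70.2 kcal/mol at B3LYP-D3(BJ)/def2-SVP, 78.3 kcal/mol at M06-2X/def2-TZVP and 74.8 kcal/mol at ωB97M-V/def2-TZVP. The blind forecast of 38.0 kcal/mol for the barrier in electronic energy above the separated molecules at ωB97M-V/def2-TZVP//B3LYP-D3(BJ)/def2-SVP in the gas phase lies 36.8 kcal/mol under the calculated value.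

What is the climb spent on? The electronic distortion energy of partner A at B3LYP-D3(BJ)/def2-SVP in the gas phase, 55.4 kcal/mol, is larger than that of partner B, 43.6 kcal/mol. The two partners then meet with an electronic interaction energy of -28.9 kcal/mol between the two distorted partners at the transition state at B3LYP-D3(BJ)/def2-SVP in the gas phase.

Next, the geometry of the saddle point, taken bond by bond. The reacting atoms C1, C5, C6 and O9 form a ring of four atoms at the transition state, and the path runs in one stage. The carbon-carbon bond being made shows a C1-C5 distance of 1.45 Å at the product end of the path, against a C1-C5 distance of 2.63 Å at the transition state. The forecast of 2.00 Å for C1-C5 is 0.63 Å shorter than the calculated value. The carbon-oxygen bond being made shows an O9-C6 distance of 1.33 Å at the product end of the path, against an O9-C6 distance of 1.52 Å at the transition state. The forecast of 2.10 Å for O9-C6 is 0.58 Å longer than the calculated value. The bond being broken starts from a C1-O9 distance of 1.34 Å at the reactant end of the path and stands at a C1-O9 distance of 1.86 Å at the transition state. Setting that beside the new carbon-oxygen bond, C1-O9 at the transition state, 1.86 Å, is longer than O9-C6, 1.52 Å.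

Bond orders are next. By bond order is meant the Wiberg bond order in the IAO basis, by charge the IAO charge, at B3LYP-D3(BJ)/def2-SVP. The bond order of O9-C6 at the transition state, 0.72, is larger than that of C1-C5, 0.11. The bond being broken has a C1-O9 bond order of 0.33 at the transition state, and the alkyne link has a C6-C5 bond order of 1.92. Charge moves between the partners as well: partner A has given up 0.29 e of charge at the transition state, and partner B has taken up 0.29 e of charge at the transition state.

Last question: where on the path does the saddle point stand? C1-C5 has made 9% of its change in bond order at the transition state. O9-C6 has made 64% of its change in bond order. C1-O9 has made 71% of its change in bond order. The three forming and breaking bonds have made 48% of their change in bond order on average. The blind forecast that the transition state would be central holds: the transition state is central.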